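`CO[C:7](=[S:9])[O:5][c:4]1ccc(C(C)=O)cc1`

At the top of this path, where does the ring carbon C4 stand between O5 and S9?

Notes to self, starting from the drawing: `CO[C:7](=[S:9])[O:5][c:4]1ccc(C(C)=O)cc1>>CO[C:7]([S:9][c:4]1ccc(C(C)=O)cc1)=[O:5]`

The step drawn here, read from left to right, is a 1,3 shift of an aryl group from oxygen to sulfur in O-aryl thiono compounds.

Left side: C4 is a ring carbon bonded to O5, O5 is bonded to C7, and C7 carries S9 as a double bond plus a methoxy group. Right side: C4 is bonded to S9, S9 is bonded to C7, and C7 carries O5 as a double bond and still has the methoxy group. The acetyl group stands on the ring carbon opposite C4 on both sides, and neither structure has a formal charge. So C4-S9 forms and C4-O5 breaks. In the drawing, C7-S9 drops to a single bond and O5-C7 rises to a double bond.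

That leaves me a list of open questions. How long are the two bonds at C4 at the saddle point? How far has each one come? What happens meanwhile between C7 and its two neighbours? Which of O5 and S9 carries the negative charge up there? How high is the saddle point, and where does the step end?

Lengths come straight away: the optimised saddle point has C4-S9 at 2.27 Å and C4-O5 at 1.82 Å at the transition state. For reference, the two ends of the path have C4-O5 measuring 1.39 Å at the reactant end of the path and C4-S9 measuring 1.78 Å at the product end of the path.

For the next questions I need a convention: bond orders are Wiberg bond orders in the IAO basis and charges are IAO charges, at B3LYP-D3(BJ)/def2-SVP. The saddle point carries C4-S9 with a bond order of 0.54 at the transition state and C4-O5 with a bond order of 0.45. C4-S9 has made 53% of its change in bond order, and C4-O5 has made 53% of its change in bond order. Between C7 and its neighbours, the same structure has O5-C7 with a bond order of 1.39 and C7-S9 with a bond order of 1.29.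

Now the charges, each atom beside its own starting value. The oxygen carries a charge of -0.30 e on O5 at the reactant end of the path and a charge of -0.39 e on O5 at the transition state. The sulfur carries a charge of -0.18 e on S9 at the reactant end of the path and a charge of -0.04 e on S9 at the transition state.

Placing the saddle point along the path, this is a central transition state, and the path runs in one stage.

Last come the energies, and unless something else is named, an energy here is an electronic energy at PBE0-D3(BJ)/def2-SVP on geometries from B3LYP-D3(BJ)/def2-SVP in the gas phase and a barrier is counted from the reactant at its lowest located minimum. For the height of the saddle point, the calculation gives a barrier of 42.4 kcal/mol in electronic energy above the reactant at its lowest located minimum at PBE0-D3(BJ)/def2-SVP//B3LYP-D3(BJ)/def2-SVP in the gas phase. The step ends with a -12.9 kcal/mol reaction energy in electronic energy between the reactant and the product, each at its lowest located minimum at PBE0-D3(BJ)/def2-SVP//B3LYP-D3(BJ)/def2-SVP in the gas phase.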